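In `C/C(N)=[N:6]/[O:7][CH2:3]O>>C/C(N)=[N+:6](/[O-:7])[CH2:3]O`, what does it take to make C3-N6 and break C3-O7, and how high is the barrier of that step?

What changes in this step is this: a carbon-nitrogen bond forms and a carbon-oxygen bond breaks; the class of this step holds steps that start from one molecule, taken from two public data sets and computed anew, that share one pattern of such changes with it. The sorting looks at the changing bonds and at which of them share an atom, at nothing beyond in the molecule; the members hold up to 10 non-hydrogen atoms.

Start from the reactant, an open chain of formally neutral atoms. At one end stands a carbon that carries a methyl group and an amino group and has a double bond to N6. N6 has a single bond to O7, and O7 has a single bond to C3. C3 is a methylene carbon whose remaining substituent is a hydroxyl group. Three atoms take part in the change: N6, O7 and C3, with O7 standing between the other two in the reactant. C3 starts out attached to O7 and ends up attached to N6, and it takes its hydroxyl group along. In the product C3-N6 is the new bond and O7 has lost its link to carbon. N6 now bears three substituents, the carbon of the double bond, O7 and C3, and a formal positive charge. O7 is bonded to N6 alone and bears a formal negative charge.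

On geometries from B3LYP-D3(BJ)/def2-SVP throughout: electronic energies in the gas phase, with barriers from the minimum at the reactant end of the path. 71.9 kcal/mol at M06-2X/def2-TZVP, 69.1 kcal/mol at ωB97M-V/def2-TZVP: this step's barrier moves by -2.8 kcal/mol between the two. Of its class 120 steps are computed alike: for them that move has a median of -2.3 kcal/mol, and eight of ten lie between -3.1 kcal/mol and -0.2 kcal/mol: this step lies inside that span. For a next step of this class computed alike, add the class's median to its barrier at M06-2X/def2-TZVP and allow 2.1 kcal/mol either way for the barrier at ωB97M-V/def2-TZVP: in the class itself that held for eight of ten or more of the steps. With nothing added this step's barriers at M06-2X/def2-TZVP and at ωB97M-V/def2-TZVP lie 2.8 kcal/mol apart; the sum with the median, 69.6 kcal/mol, is 0.5 kcal/mol off, within the allowance. The 120 steps counted include this step.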